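`C[C:2]1(N)[C:3](=O)[O:4][CH2:1]1`

In the reactant, C2 carries a methyl group and an amino group and stands next to the carbonyl carbon C3 and the methylene carbon C1, in the step drawn as `C[C:2]1(N)[C:3](=O)[O:4][CH2:1]1>>C[C:2](N)=[CH2:1].O=[C:3]=[O:4]`. The steps of one class all share one pattern of changing bonds between the same elements; in this step a carbon-carbon bond breaks, a carbon-oxygen bond breaks, a carbon-carbon single bond becomes a double bond and a carbon-oxygen single bond becomes a double bond; the members are steps that start from one molecule, taken from two public data sets and computed anew. Of a structure only the changing bonds, and which of them have an atom in common, decide on membership; 9 non-hydrogen atoms is the largest member's size. The reactant `C[C:2]1(N)[CH2:1][O:4][C:3]1=O` is a four-membered lactone: its ring runs from C2 through C3 to the ring oxygen O4, on to C1 and back to C2. C3 bears the carbonyl oxygen outside the ring and is bonded to O4, which gives the ester group of the ring. The nitrogen of the amino group bears two hydrogens, and C2 bears none. The ring opens at two bonds that share no atom: C2-C3 breaks and C1-O4 breaks. C2-C1 rises to a double bond, and C3-O4 rises to a double bond. At the saddle point, the reacting atoms C1, C2, C3 and O4 form a ring of four atoms. Two molecules result: the enamine `[CH2:1]=[C:2](C)N`, in which C2 now has a double bond to the methylene end C1, and carbon dioxide `O=[C:3]=[O:4]`, in which C3 now has a double bond to each of its two oxygens. On geometries from B3LYP-D3(BJ)/def2-SVP throughout: electronic energies in the gas phase, with barriers from the minimum at the reactant end of the path. The barrier of this step: 47.9 kcal/mol at M06-2X/def2-TZVP; 46.8 kcal/mol at ωB97M-V/def2-TZVP; the move, -1.1 kcal/mol. Of its class 99 steps are computed alike: for them that move has a median of -0.9 kcal/mol, and eight of ten lie between -1.5 kcal/mol and +0.7 kcal/mol: this step lies inside that span. Here the allowance outweighs the class's median move, -0.9 kcal/mol; what carries over to a next step computed alike is the barrier at M06-2X/def2-TZVP plus the class's median, with an allowance of 1.6 kcal/mol, as an estimate of the barrier at ωB97M-V/def2-TZVP: eight of ten or more of the counted steps lay inside. Left as it stands, this step's 47.9 kcal/mol at M06-2X/def2-TZVP lies 1.1 kcal/mol from its barrier at ωB97M-V/def2-TZVP; with the median added the sum reads 47.0 kcal/mol and misses by 0.2 kcal/mol: within the allowance. This step belongs to the 99 steps counted.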